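`FC(F)(F)[C@H:4]([CH2:7][CH:3]=[CH2:5])[CH:9]=[CH2:2]>>FC(F)(F)/[CH:4]=[CH:9]\[CH2:2][CH2:5][CH:3]=[CH2:7]`

`CC(C)[C@@H:4]([CH2:7][CH:3]=[CH2:5])[CH:9]=[CH2:2]>>CC(C)/[CH:4]=[CH:9]\[CH2:2][CH2:5][CH:3]=[CH2:7]`

The pair shown is made of two reactions of a single class: from left to right as drawn, a Cope rearrangement each time.

The single change between the two structures is the group on C4: a trifluoromethyl group in the trifluoromethyl member, an isopropyl group in the isopropyl member. The left-hand side of each reaction is an open-chain diene whose six-carbon backbone runs C5, C3, C7, C4, C9, C2, with a double bond at each end and the group as a branch on C4. The right-hand side is an isomeric open-chain diene whose backbone runs C7, C3, C5, C2, C9, C4, with the group at its C4 end. For both members the right-hand side has the new bond C5-C2, and C7-C4 is lost. C3-C7 rises to a double bond, and so does C4-C9. C5-C3 drops to a single bond, and so does C9-C2. On each side the group sits directly on an atom whose bonds change: C4 is the carbon that holds C7-C4 on the left-hand side and one end of the double bond C4-C9 on the right-hand side.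

Lower means more negative or less positive, and a lower member is named only where the two differ by more than 1.0 kcal/mol; gas phase and electronic energy are common to the four reaction energies; one definition serves both members: right-hand side less left-hand side, taken between the reactant and the product, each at its lowest located minimum; the four numbers rest on the structures optimised at B3LYP-D3(BJ)/def2-SVP. The trifluoromethyl member's reaction energy at B3LYP-D3(BJ)/def2-SVP amounts to 1.6 kcal/mol, the isopropyl member's to -2.3 kcal/mol, so that the isopropyl member lies 3.9 kcal/mol lower. At ωB97M-V/def2-TZVP the trifluoromethyl member shows a reaction energy of 2.6 kcal/mol, the isopropyl member one of -1.2 kcal/mol: a difference of 3.8 kcal/mol, and the isopropyl member lies lower. On paper, the isopropyl member's reaction forwards and the trifluoromethyl member's backwards add up to an exchange, whose energy is the isopropyl member's reaction energy less the trifluoromethyl member's. Putting ωB97M-V/def2-TZVP in place of B3LYP-D3(BJ)/def2-SVP shifts the trifluoromethyl member's reaction energy by +1.0 kcal/mol and the isopropyl member's by +1.1 kcal/mol; the difference was -3.9 kcal/mol and becomes -3.8 kcal/mol: a change of 0.1 kcal/mol. In this class, where 249 pairs of 192 reactions are counted, 0.7 kcal/mol is the median size of a difference's change, 1.7 kcal/mol that of a reaction energy's shift; in eight pairs out of ten the change is 1.3 kcal/mol or less; a lower member can be named at B3LYP-D3(BJ)/def2-SVP in 184 pairs: at ωB97M-V/def2-TZVP the same member is lower in 155, the other in none, and the call is too close in 29; that count includes this pair. For one more pair from the class, no correction is applied: the difference at B3LYP-D3(BJ)/def2-SVP is taken over at ωB97M-V/def2-TZVP, and eight times out of ten that misses by 1.3 kcal/mol or less; the lower member stays the lower in 155 of 184 pairs that can be ranked; one reaction energy alone shifts by 1.7 kcal/mol in the median, at least double the 0.7 kcal/mol of a difference; the accuracy of either level is not what these counts test. This pair: a change of 0.1 kcal/mol in the difference, within the 1.3 kcal/mol that covers eight pairs in ten; the isopropyl member stays the lower member, at B3LYP-D3(BJ)/def2-SVP and at ωB97M-V/def2-TZVP.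

How often such an estimate holds was counted on some computed cases of the class; for further cases it may hold less often.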